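Bonds to make and break, read off `C[C:8]([O:7][CH2:3][C:5](Oc1ccccc1)=[CH2:6])=[S:9]>>C[C:8](=[O:7])[S:9][CH2:6][C:5](Oc1ccccc1)=[CH2:3]`: S9-C6 has to form and O7-C3 has to break.

As drawn, from left to right, this step is a [3,3] rearrangement of an O-allylic thiono compound to the S-allylic thiolo compound, drawn as one step.

Notes on the reactant, `[CH2:6]=[C:5]([CH2:3][O:7][C:8](C)=[S:9])Oc1ccccc1`: C8 carries a methyl group, a double bond to S9 and a single bond to O7, and O7 is tied to the methylene carbon C3. C3 is bonded to C5, and C5 holds a phenoxy group through its oxygen and a double bond to the methylene end C6. The product, `[CH2:3]=[C:5]([CH2:6][S:9][C:8](C)=[O:7])Oc1ccccc1`, has S9 as the link between C8 and C6. At C8, C8-O7 rises to a double bond and S9-C8 drops to a single bond. Along the three-carbon chain, C3-C5 rises to a double bond and C5-C6 drops to a single bond. At the saddle point the six reacting atoms form a ring, a chair.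

Barriers are told in electronic energy, at B3LYP-D3(BJ)/def2-SVP; every structure stays as optimised in the gas phase; a solvent model changes the energy alone; each barrier stands above the reactant at its lowest located minimum. From the gas phase to a conductor-like polarizable continuum model of toluene this step's barrier goes from 30.4 kcal/mol to 29.7 kcal/mol, a shift of -0.7 kcal/mol with the change of medium. Across the 367 steps counted in this class, eight of ten shifts lie from -1.3 kcal/mol to -0.3 kcal/mol, around a median of -0.9 kcal/mol; this step, itself counted, lies within that span. As for a further step of this class, the class's rule gives that step's barrier in the conductor-like model of toluene as the one in the gas phase less 0.9 kcal/mol; the margin on that is 0.6 kcal/mol (so far does the span reach from its median); what the margin covers is the shift's spread among the counted steps, not a model's error; more than half of the median shift is margin here (0.6 kcal/mol of 0.9 kcal/mol): the direction carries to a further step, the size much less so. This step's barrier by the rule is 30.4 kcal/mol less 0.9 kcal/mol, which is 29.5 kcal/mol; the calculation in the conductor-like model of toluene gives 29.7 kcal/mol, a distance of 0.2 kcal/mol, inside the margin; the barrier in the gas phase, left as it is, lies 0.7 kcal/mol from the value computed in the conductor-like model of toluene.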